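Trust nothing yet; read the atoms. Begin at the reactant end of the path, with the reaction as drawn: `CC(C)[C:1]#[N+:8][C-:7](C)[CH:5]=[CH2:9]>>CC(C)[C:1]1=[N:8][C:7](C)=[CH:5][CH2:9]1`. The step drawn here, read from left to right, is a 1,5-electrocyclisation of a C-vinyl nitrile ylide.

On the left stands an open chain. C1 carries the isopropyl group and a triple bond to N8. N8 bears the positive formal charge and is joined to C7. C7 bears the negative formal charge and the methyl group, and it is joined to C5. C5 holds one hydrogen and a double bond to C9, the methylene end of the chain. The molecule on the right holds a five-membered ring and no formal charge. Every hydrogen stays on its atom in the drawing: C5 keeps one, C9 keeps two, and the methyl group and the isopropyl group come through intact.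

C1-C9 is the one bond drawn as forming, and it closes the ring. C7-C5 rises to a double bond, and C5-C9 drops to a single bond. The triple bond at C1 ends up double in the drawing. For energies and for positions along the path the drawings are silent, and a sceptic turns to the calculation.

What follows is electronic energy at B3LYP-D3(BJ)/def2-SVP in the gas phase, with each barrier counted from the minimum at the reactant end of the path, wherever nothing else is named. By bond order is meant the Wiberg bond order in the IAO basis, by charge the IAO charge.

Where does the transition state lie? 35% of the stretch of the path in which the bonds change lies before the transition state.

And the atoms C1 and C9, what stands between them at this point of the path? Once 35% of the stretch of the path in which the bonds change lies behind, the electronic energy at B3LYP-D3(BJ)/def2-SVP in the gas phase has come to 11.1 kcal/mol above the minimum at the reactant end of the path; C1-C9 measures 2.45 Å (bond order 0.31).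

How high is the barrier? The calculation finds a barrier of 11.1 kcal/mol at B3LYP-D3(BJ)/def2-SVP in the gas phase, in electronic energy, above the minimum at the reactant end of the path. Beside it stands a barrier of 8.6 kcal/mol at ωB97M-V/def2-TZVP//B3LYP-D3(BJ)/def2-SVP in the gas phase, in electronic energy, above the minimum at the reactant end of the path.

Is this transition state early or late? Judged by how far the bond change has come at the transition state, 24% (under 40% early, over 60% late), the transition state is early; the per cent of the stretch says where it lies on the way, which is another measure.

Along the path the bonds change in one stage.

Where does the new bond between C1 and C9 reach half of its change? C1-C9 reaches half of its change at 54% of the stretch of the path in which the bonds change.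

And at the tail of that stretch, what is left of the gap between C1 and C9? Once 97% of the stretch of the path in which the bonds change lies behind, the electronic energy at B3LYP-D3(BJ)/def2-SVP in the gas phase has come to 29.9 kcal/mol below the minimum at the reactant end of the path; C1-C9 measures 1.68 Å (bond order 0.94).

From the point at 97% of that stretch the energy has 13.1 kcal/mol yet to fall to the minimum at the product end of the path. The step as drawn comes with a reaction energy of -43.0 kcal/mol at B3LYP-D3(BJ)/def2-SVP in the gas phase, in electronic energy, between the minima at the two ends of the path. This step's reaction energy is better taken from ωB97M-V/def2-TZVP, which on the same geometries gives -52.2 kcal/mol.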